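Drawn as `C1C[CH2:6][O:8]/[C:5]1=[N:4]\[H]>>[H][H].C(C[CH:6]=[O:8])[C:5]#[N:4]`, the reactant is a five-membered ring. O8 is the ring oxygen, and it joins C6 to C5. C5 carries a double bond to N4, which lies outside the ring and bears H4. C6 stands next to O8 and bears H6 beside a second hydrogen. The other two ring atoms are methylene groups, and none of the changing bonds touches them. In this step H4-H6 forms, while C6-H6, N4-H4 and C5-O8 break. The ring opens, with C6 and O8 ending in a carbonyl group and C5 and N4 in a cyano group. The reacting atoms form a ring of six atoms at the transition state.

The forecaster reasoned that this would be a costly step. It argued that C6-H6 and N4-H4 would have to break with only a partly formed H4-H6 bond in return at the transition state. It thought the carbonyl and cyano groups would repay the cost only after the ring had opened. The forecaster expected the oxygen lone pair to assist the departure of H6 and the protic H4 to attack it. The forecaster concluded that C6-H6 should change first and that C5-O8 should complete its cleavage afterward. The path was expected to run in two stages, hydrogen transfer and then ring opening. The forecaster judged that the transition state would be central.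

What follows is electronic energy at B3LYP-D3(BJ)/def2-SVP in the gas phase wherever nothing else is named, with each barrier counted from the minimum at the reactant end of the path. Bond orders are Wiberg bond orders in the IAO basis and charges are IAO charges. The bonds to watch on the climb are C5-O8 and C6-H6. At 50% of the stretch of the path in which the bonds change the electronic energy at B3LYP-D3(BJ)/def2-SVP in the gas phase is 84.0 kcal/mol above the minimum at the reactant end of the path, with H4-H6 at 1.91 Å (bond order 0.01), C6-H6 at 1.14 Å (0.89), C5-O8 at 2.26 Å (0.39), N4-H4 at 1.03 Å (0.84).

In what sequence do these two bonds change? The blind forecast that C6-H6 would change before C5-O8 along the path does not hold: along the path C6-H6 lags behind C5-O8. C5-O8 is half changed at 37% of the stretch of the path in which the bonds change, and C6-H6 is half changed at 74% of that stretch. Do C6-H6 and N4-H4 share their timing? Along the path C6-H6 and N4-H4 change together. And how do C5-O8 and N4-H4 relate? Along the path C5-O8 changes before N4-H4. Does the path divide into stages? The blind forecast that the path would run in two stages does not hold: the path runs in one stage.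

Where does the transition state lie? The transition state lies at 69% of the stretch of the path in which the bonds change. How do C5-O8 and C6-H6 stand against each other at that saddle point? At the transition state, C5-O8 is further along than C6-H6. How far have the bonds come there overall? The blind forecast that the transition state would be central does not hold: judged by how far the bond changes have come at the transition state, 38% on average (under 40% early, over 60% late), the transition state is early; the per cent of the stretch says where it lies on the way, which is another measure.

For the height of this transition state the calculation gives a barrier in electronic energy above the minimum at the reactant end of the path at ωB97M-V/def2-TZVP//B3LYP-D3(BJ)/def2-SVP in the gas phase that comes to 98.4 kcal/mol. The path's own profile has a barrier in electronic energy above the minimum at the reactant end of the path at B3LYP-D3(BJ)/def2-SVP in the gas phase that comes to 93.8 kcal/mol. The blind forecast of 62.0 kcal/mol for the barrier in electronic energy above the minimum at the reactant end of the path at B3LYP-D3(BJ)/def2-SVP in the gas phase came out 31.8 kcal/mol too low.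

Now H4-H6 is the bond to read. At 100% of the stretch of the path in which the bonds change the electronic energy at B3LYP-D3(BJ)/def2-SVP in the gas phase is 52.4 kcal/mol above the minimum at the reactant end of the path, with H4-H6 at 0.78 Å (bond order 0.90), C6-H6 at 2.11 Å (0.03), C5-O8 at 2.55 Å (0.01), N4-H4 at 1.84 Å (0.06). At 100% of that stretch the path is not yet at its end: the energy there lies 20.1 kcal/mol above the minimum at the product end of the path. The path has a reaction energy of 32.3 kcal/mol in electronic energy between the minima at the two ends of the path at B3LYP-D3(BJ)/def2-SVP in the gas phase.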